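`C[BH-:4](C)[O+:5]=[CH:2]Cc1ccc(Cl)cc1`

A: Start with the atoms as drawn. B4 carries two methyl groups and H4, and it bears a formal negative charge. O5 is bonded to B4, bears a formal positive charge and is double-bonded to C2. C2 carries one hydrogen of its own and a methylene group that links it to a para-chlorophenyl ring.

B: And the step itself?

A: It is drawn as `C[BH-:4](C)[O+:5]=[CH:2]Cc1ccc(Cl)cc1>>C[B:4](C)[O:5][CH2:2]Cc1ccc(Cl)cc1`.

A: As drawn, from left to right, this step is a hydride shift from boron to carbon in the Lewis adduct of a borane and a carbonyl compound.

B: Which bonds does that touch?

A: H4-C2 forms and B4-H4 breaks, while C2-O5 drops to a single bond.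

B: What would one expect from the structures alone?

A: The forecaster reasoned that H4 would be pushed by the negative boron and pulled by the positive carbon. It thought that the partial breaking of a strong boron-hydrogen bond would keep the barrier from vanishing.

B: And the energy of the whole step?

A: The forecaster argued that an adduct with separated charges should gain from becoming a neutral borinate ester. It expected the new carbon-hydrogen bond and a stronger boron-oxygen bond to add to that gain.

B: So how high is the barrier?

A: The level is ωB97M-V/def2-TZVP//B3LYP-D3(BJ)/def2-SVP in the gas phase and the energies are given in electronic energy, unless something else is named; a barrier is counted from the reactant at its lowest located minimum. The calculation gives a 10.1 kcal/mol barrier in electronic energy above the reactant at its lowest located minimum at ωB97M-V/def2-TZVP//B3LYP-D3(BJ)/def2-SVP in the gas phase. The blind forecast of 8.0 kcal/mol for the barrier in electronic energy above the reactant at its lowest located minimum at ωB97M-V/def2-TZVP//B3LYP-D3(BJ)/def2-SVP in the gas phase was 2.1 kcal/mol too low.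

B: That is the bare electronic energy. What comes next?

A: Zero-point energy is the vibrational energy that a molecule keeps even in its lowest state. With it the step has a 9.2 kcal/mol barrier in electronic energy with zero-point energy above the reactant at its lowest located minimum at ωB97M-V/def2-TZVP//B3LYP-D3(BJ)/def2-SVP in the gas phase. Enthalpy gives an 8.9 kcal/mol barrier in enthalpy above the reactant at its lowest located minimum at ωB97M-V/def2-TZVP//B3LYP-D3(BJ)/def2-SVP in the gas phase.

B: And free energy?

A: The step shows a 9.9 kcal/mol barrier in free energy (harmonic, 1 atm) above the reactant at its lowest located minimum at ωB97M-V/def2-TZVP//B3LYP-D3(BJ)/def2-SVP in the gas phase. Treating the low modes gives a 9.6 kcal/mol barrier in free energy (low modes after Grimme, 1 atm) above the reactant at its lowest located minimum at ωB97M-V/def2-TZVP//B3LYP-D3(BJ)/def2-SVP in the gas phase.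

B: Does the standard state matter?

A: The treated low modes give a 9.6 kcal/mol barrier in free energy (low modes after Grimme, 1 M) above the reactant at its lowest located minimum at ωB97M-V/def2-TZVP//B3LYP-D3(BJ)/def2-SVP in the gas phase.

B: Now keep the geometries and vary the method.

A: On the geometries optimised at B3LYP-D3(BJ)/def2-SVP, the saddle point's and those of the minima on both sides, the barrier in electronic energy above the reactant at its lowest located minimum in the gas phase comes to 11.2 kcal/mol at B3LYP-D3(BJ)/def2-SVP, 10.9 kcal/mol at B3LYP-D3(BJ)/6-31G(d), 10.4 kcal/mol at M06-2X/6-311+G(d,p), 11.2 kcal/mol at M06-2X/6-31G(d) and 10.1 kcal/mol at ωB97M-V/def2-TZVP.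

B: What does a surrounding continuum do?

A: Going from the gas phase to the SMD (solvation model based on density) continuum model of toluene at B3LYP-D3(BJ)/def2-SVP, in electronic energy, raises the barrier, counted from the reactant at its lowest located minimum, by 1.5 kcal/mol. Going from the gas phase to the SMD (solvation model based on density) continuum model of acetonitrile at B3LYP-D3(BJ)/def2-SVP, in electronic energy, raises the barrier, counted from the reactant at its lowest located minimum, by 3.4 kcal/mol.

B: Where does the step lead?

A: The path has a reaction energy of -47.3 kcal/mol in electronic energy between the minima at the two ends of the path at ωB97M-V/def2-TZVP//B3LYP-D3(BJ)/def2-SVP in the gas phase. The blind forecast of -35.0 kcal/mol for the reaction energy in electronic energy between the separate, relaxed molecules of the two sides at ωB97M-V/def2-TZVP//B3LYP-D3(BJ)/def2-SVP in the gas phase was 13.8 kcal/mol too high.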